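Look at the drawing with me: `CC(C)[N:4]=[N+:7]=[N-:9].C/[CH:5]=[CH:8]\[N+](=O)[O-]>>CC(C)[N:4]1[N:7]=[N:9][C@H:5](C)[C@@H:8]1[N+](=O)[O-]`. On the left you have a chain of three nitrogens, N4, N7 and N9, and N4 carries the isopropyl group. The chain is drawn with a positive charge on N7 and a negative charge on N9. Next to it stands an alkene, with a methyl group on C5 and a nitro group on C8. Each of those two carbons also keeps one hydrogen. On the right you see a five-membered ring of three nitrogens and two carbons, and the isopropyl, methyl and nitro groups are all still there. The charges on the chain are gone in that drawing, and the nitro group keeps its own. The step drawn here, read from left to right, is a 1,3-dipolar cycloaddition of an azide to an alkene.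

Now read the bonds off the two sides. N4 ends up joined to C8, the carbon with the nitro group. N9 ends up joined to C5, the carbon with the methyl group. Those are your two new bonds, N4-C8 and N9-C5. C8-C5 drops to a single bond, and N4-N7 drops to a single bond too. The nitrogen N7 stays in the middle of the chain, bonded to both of its neighbours. C5 and C8 are drawn as stereocentres in the ring.

You have the atoms, so now you walk the path. Two conventions come along with you: what follows is electronic energy at B3LYP-D3(BJ)/def2-SVP in the gas phase wherever nothing else is named, with each barrier counted from the complex of the two partners. Likewise, the bond orders are of Wiberg's kind, in the IAO basis.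

Keep your eye on the pairs N4 and C8, and N9 and C5: at 26% of the stretch of the path in which the bonds change the electronic energy at B3LYP-D3(BJ)/def2-SVP in the gas phase is 15.3 kcal/mol above the complex of the two partners, with N4-C8 at 2.33 Å (bond order 0.14), N9-C5 at 2.29 Å (0.18).

How high is the barrier? The step costs a 19.9 kcal/mol barrier in electronic energy above the complex of the two partners at B3LYP-D3(BJ)/def2-SVP in the gas phase. Beside it stands a 23.3 kcal/mol barrier in electronic energy above the complex of the two partners at ωB97M-V/def2-TZVP//B3LYP-D3(BJ)/def2-SVP in the gas phase.

Where does the transition state lie? The transition state lies at 47% of the stretch of the path in which the bonds change.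

How far have the forming bonds come there? The two forming bonds have made 39% of their change in bond order at the transition state, on average: by that measure (under 40% early, over 60% late) it is early; where it lies on the way, in per cent of the stretch, is another measure. The path has a single stage.

Now go back to the same two pairs of atoms, N4 and C8, and N9 and C5: at 99% of the stretch of the path in which the bonds change the electronic energy at B3LYP-D3(BJ)/def2-SVP in the gas phase is 10.3 kcal/mol below the complex of the two partners, with N4-C8 at 1.52 Å (bond order 0.95), N9-C5 at 1.50 Å (0.97).

Careful here: the point at 99% of that stretch is not the path's end: its energy stands 11.2 kcal/mol above the minimum at the product end of the path. The calculation finds a -21.5 kcal/mol reaction energy in electronic energy between the minima at the two ends of the path at B3LYP-D3(BJ)/def2-SVP in the gas phase.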